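In `C[C:3]1=[N+:5]([O-:7])CCC1.C/[CH:4]=[CH:8]/C=O>>C[C@:3]12CCC[N:5]1[O:7][C@H:4](C)[C@H:8]2C=O`, a methyl group sits on C3, a second methyl group on C4 and a formyl group on C8. As drawn, from left to right, this step is a 1,3-dipolar cycloaddition of a nitrone to an alkene.

What is each molecule? The nitrone has a five-membered ring of C3, N5 and three methylene carbons. C3 and N5 are joined by a double bond; N5 bears a formal positive charge, and O7, bonded to N5, a formal negative charge. The alkene partner is an aldehyde whose C8-C4 double bond is drawn trans, with one hydrogen on each of its two carbons.

Which bonds change? C3-C8 forms, and O7-C4 forms. C3-N5 drops to a single bond, and C8-C4 drops to a single bond.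

What does the product look like? A new five-membered ring runs through C3, C8, C4, O7 and N5 and shares the C3-N5 bond with the ring of the nitrone. The product carries no formal charge. C3 bears no hydrogen, and C3, C4 and C8 are drawn as stereocentres. The transition state is endo, with formyl as the reference group, and s-trans.

All barriers rest on electronic energies from B3LYP-D3(BJ)/def2-SVP; no structure was relaxed in a solvent model: each such model acts on the gas-phase geometries as they are; a barrier is counted from the separated molecules. In the gas phase this step's barrier is 2.1 kcal/mol; in a conductor-like polarizable continuum model of toluene it is 4.1 kcal/mol: a change of +2.0 kcal/mol. Looking at all 489 counted steps of this class, the same change of medium shifts the barrier by +1.6 kcal/mol in the median, and by +0.9 kcal/mol to +2.4 kcal/mol in eight of ten; this step is one of the counted; it lies within that span. As for a further step of this class, add 1.6 kcal/mol to its barrier in the gas phase to estimate the one in the conductor-like model of toluene, the margin being 0.8 kcal/mol, the span's greatest distance from the median; that margin is on the change of medium alone. Worked through for this step, 2.1 kcal/mol plus 1.6 kcal/mol equals 3.7 kcal/mol, while the conductor-like model of toluene gives 4.1 kcal/mol, a distance of 0.4 kcal/mol, inside the margin; had nothing been added, 2.0 kcal/mol would lie between the two.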